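`CCCC[S:8]C.CC(=O)[CH2:4][Br:1]`

Notes on this one, for later. S8 carries a butyl chain and a methyl group, and C4 is a methylene with Br1 on it and a carbonyl group right next door. The reaction as drawn: `CCCC[S:8]C.CC(=O)[CH2:4][Br:1]>>CCCC[S@+:8](C)[CH2:4]C(C)=O.[Br-:1]`. As drawn, from left to right, this step is a bimolecular alkylation of a sulfide by an alkyl halide to a sulfonium salt. S8-C4 forms and C4-Br1 breaks. On the right side S8 carries a formal positive charge and Br1 stands alone as bromide.

Now the reasoning from the structures alone. The forecaster reasoned that sulfur would attack C4 from the side opposite Br1. It reasoned that bromide would leave as the new bond formed. The forecaster concluded that a single passage with no intermediate would give a path in one stage.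

For the height of the barrier, the forecaster thought the neighbouring carbonyl would stabilise the transition state. It reasoned that C4 would be open to attack and that bromide would be a good leaving group. The sulfur was thought to be a moderately good nucleophile. The forecaster expected a barrier below that of a simple primary alkyl bromide.

The forecaster expected C4-Br1 to be stretched at the transition state while S8-C4 would be partly formed, so C4-Br1 should change before S8-C4. The forecaster judged that neutral partners giving ions would make the step roughly thermoneutral or mildly endothermic, so the transition state should be central.

Now the calculation. Energies are given in electronic energy at B3LYP-D3(BJ)/ma-def2-SVP (with p functions on hydrogen) in a conductor-like polarizable continuum model of acetonitrile, unless something else is named, and a barrier is counted from the complex of the two partners; the geometries were optimised in that medium too. The bond orders are of Wiberg's kind, in the IAO basis and the charges are IAO charges.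

Where does the transition state lie? The transition state comes at 46% of the stretch of the path in which the bonds change. The atoms to watch there are S8, C4 and Br1: 46% into the stretch of the path in which the bonds change, the electronic energy at B3LYP-D3(BJ)/ma-def2-SVP (with p functions on hydrogen) in a conductor-like polarizable continuum model of acetonitrile stands at 10.2 kcal/mol above the complex of the two partners; S8-C4 is 2.45 Å long (bond order 0.39), C4-Br1 is 2.46 Å long (0.46). On where the saddle point sits, the blind forecast that the transition state would be central holds: judged by how far the bond changes have come at the transition state, 46% on average (under 40% early, over 60% late), the transition state is central; the per cent of the stretch says where it lies on the way, which is another measure.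

How high is the climb to that point? In the calculation the climb comes out as a 16.8 kcal/mol barrier in electronic energy above the complex of the two partners at ωB97M-V/def2-TZVP//B3LYP-D3(BJ)/ma-def2-SVP (with p functions on hydrogen) in a conductor-like polarizable continuum model of acetonitrile. The path itself has a 10.2 kcal/mol barrier in electronic energy above the complex of the two partners at B3LYP-D3(BJ)/ma-def2-SVP (with p functions on hydrogen) in a conductor-like polarizable continuum model of acetonitrile. The blind forecast of 13.0 kcal/mol for the barrier in electronic energy above the complex of the two partners at B3LYP-D3(BJ)/ma-def2-SVP (with p functions on hydrogen) in a conductor-like polarizable continuum model of acetonitrile came out 2.8 kcal/mol too high.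

Next, each of the two bonds by itself. C4-Br1 reaches half of its change at 44% of the stretch of the path in which the bonds change. S8-C4 reaches half of its change at 55% of that stretch. The sequence: the blind forecast that C4-Br1 would change before S8-C4 along the path has the numbers leaning in its favour: they put C4-Br1 ahead, though not by enough on every measure for a firm call. The forecast that the path would run in one stage holds: along the path the bonds change in one stage.

Then look at S8-C4 and C4-Br1 once more: 77% into the stretch of the path in which the bonds change, the electronic energy at B3LYP-D3(BJ)/ma-def2-SVP (with p functions on hydrogen) in a conductor-like polarizable continuum model of acetonitrile stands at 3.5 kcal/mol above the complex of the two partners; S8-C4 is 2.12 Å long (bond order 0.74), C4-Br1 is 2.76 Å long (0.14). At 77% of that stretch the path is not yet at its end: the energy there lies 14.2 kcal/mol above the minimum at the product end of the path. The calculation gives a -10.7 kcal/mol reaction energy in electronic energy between the minima at the two ends of the path at B3LYP-D3(BJ)/ma-def2-SVP (with p functions on hydrogen) in a conductor-like polarizable continuum model of acetonitrile. At this level and between these minima, the step is exothermic, not roughly thermoneutral or mildly endothermic as the forecaster had guessed.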